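Take a look at this step with me: `C/[N+:7]([CH2-:5])=[CH:6]/C.C/[CH:9]=[CH:1]/CC#N>>C[N:7]1[CH2:5][C@H:9](C)[C@@H:1](CC#N)[C@H:6]1C`. The forecaster reasoned that the alkene had nothing conjugated to help it, since a methylene kept the cyano group away from the double bond. The step drawn here, read from left to right, is a 1,3-dipolar cycloaddition of an azomethine ylide to an alkene. Partner A is `[CH2-:5]/[N+:7](C)=[CH:6]\C`, which bears C5, C6 and N7, and partner B is `C/[CH:9]=[CH:1]/CC#N`, which bears C1 and C9.

Now read the drawing. Two bonds form, C6-C1 and C5-C9, and the atoms C5, N7, C6, C1 and C9 close a five-membered ring. C6-N7 and C1-C9 drop to single bonds. What do the carbons carry? C5 has no substituent, C6 and C9 each bear a methyl group, and C1 bears the cyanomethyl group.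

How high should the barrier be? The forecaster reasoned that the substituents on the alkene and the methyl on C6 would add to the cost. It guessed a figure for the barrier above the complex from that cost.

And the two new bonds at the transition state? The forecaster reasoned that C5 was the unsubstituted and most nucleophilic end of the three-atom unit. The forecaster argued that C6-C1 would join two substituted carbons. It expected C5-C9 to be the shorter bond and pictured a length for each.

Where should the transition state sit on the path? The forecaster reasoned that the energy released on closing the ring and the barrier it had in mind would place the transition state midway. The forecaster concluded that it would be central.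

Now you can turn to the calculation. The optimised transition state has a single imaginary frequency of 304i cm-1, and the path has a single stage. Start with the bond between C5 and C9, where you find a C5-C9 distance of 2.42 Å at the transition state. The forecast of 2.20 Å for C5-C9 came out 0.22 Å too short. Its partner bond comes next, with a C6-C1 distance of 2.53 Å. The forecast of 2.36 Å for C6-C1 came out 0.17 Å too short. For scale, the ring closes with a C6-C1 distance of 1.55 Å at the product end of the path and a C5-C9 distance of 1.56 Å. Which forming bond stretches more in the motion across the transition state? Here, of the stretching of the two forming bonds in the imaginary mode, C5-C9 makes up 61%.

Before any energies, you need the convention: unless something else is named, an energy here is an electronic energy at ωB97M-V/def2-TZVP on geometries from B3LYP-D3(BJ)/def2-SVP in the gas phase and a barrier is counted from the complex of the two partners. Which pair of orbitals lies closer? The gap from the HOMO of partner A to the LUMO of partner B at B3LYP-D3(BJ)/def2-SVP, 3.9 eV, is smaller than the gap from the HOMO of partner B to the LUMO of partner A at B3LYP-D3(BJ)/def2-SVP, 7.6 eV. For the charges, charges are IAO charges and bond orders are Wiberg bond orders in the IAO basis, at B3LYP-D3(BJ)/def2-SVP. Following the electrons, partner A has given up 0.17 e of charge at the transition state.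

What does it cost to bend the two partners into shape? The electronic distortion energy of partner A at B3LYP-D3(BJ)/def2-SVP in the gas phase, 8.5 kcal/mol, and that of partner B, 9.4 kcal/mol, are about the same. Once the distorted partners meet, the calculation has an electronic interaction energy of -17.2 kcal/mol between the two distorted partners at the transition state at B3LYP-D3(BJ)/def2-SVP in the gas phase. For the step as a whole, you read a -62.2 kcal/mol reaction energy between the minima at the two ends of the path, in electronic energy at ωB97M-V/def2-TZVP//B3LYP-D3(BJ)/def2-SVP in the gas phase.

And how high is the climb? The computed answer is a barrier of 9.1 kcal/mol above the complex of the two partners, in electronic energy at ωB97M-V/def2-TZVP//B3LYP-D3(BJ)/def2-SVP in the gas phase. The blind forecast of 16.0 kcal/mol for the barrier in electronic energy above the complex of the two partners at ωB97M-V/def2-TZVP//B3LYP-D3(BJ)/def2-SVP in the gas phase came out 6.9 kcal/mol too high.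

That leaves the question of how far along the path the transition state stands. Look at the forming bonds: the bond order of C6-C1 at the transition state, 0.24, and that of C5-C9, 0.28, are about the same. Among the drawn bonds of the two partners, the structure has a bond order of 1.62 for C1-C9 at the transition state, a bond order of 1.32 for C6-N7 and a bond order of 1.31 for C5-N7. Measured against the whole path, the two forming bonds have made 26% of their change in bond order on average. The blind forecast that the transition state would be central does not hold: this is an early transition state.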